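A: The forecaster thought of a four-membered ring coming apart into two fragments: `COC(OC)[C@:2]1(C(F)(F)F)[CH2:3][C:9](=O)[O:5]1>>COC(OC)[C:2](C(F)(F)F)=[CH2:3].O=[C:9]=[O:5]`. The step drawn here, read from left to right, is a loss of carbon dioxide from a beta-lactone ([2+2] cycloreversion to an alkene).

B: Read the ring for me. Which atoms are in it?

A: C2, C3, C9 and O5. C2 is the quaternary ring carbon, and it bears the trifluoromethyl group and the dimethoxymethyl group. C3 is the methylene. C9 is the carbonyl carbon, joined to the ring oxygen O5.

B: And the bonds that must change?

A: C3-C9 breaks and C2-O5 breaks. C3-C2 rises to a double bond in the alkene, and O5-C9 rises to a double bond in carbon dioxide.

B: What did the forecaster make of the substituents on C2?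

A: The forecaster reasoned that the transition state would be polar, with positive charge on C2 and negative charge on the O5 side. It reasoned that the trifluoromethyl group should destabilize that positive charge and should raise the barrier. It judged that the acetal oxygens would be too remote to compensate much.

B: Was anything expected to pull the other way?

A: The forecaster argued that the loss of carbon dioxide should be strongly favorable and that forming two fragments should help the free energy. From that balance it guessed a figure for the barrier.

B: And the geometry of the saddle point?

A: The forecaster expected both ring bonds to be clearly stretched, with C2-O5 the longer of the two. It pictured the fragments as still unseparated and the double bond between C2 and C3 as only partly formed. It concluded that the transition state would be central.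

B: Now the calculation. What do the two ring bonds look like at the start?

A: The optimised beta-lactone has C3-C9 at 1.52 Å at the reactant end of the path and C2-O5 at 1.45 Å.

B: Then the carbon-carbon bond at the transition state?

A: There the calculation finds C3-C9 at 1.82 Å at the transition state. The forecast of 1.90 Å for C3-C9 is 0.08 Å longer than the calculated value and counts as a hit.

B: And the carbon-oxygen bond in that same structure?

A: It comes out with C2-O5 at 2.08 Å. The forecast of 2.10 Å for C2-O5 is 0.02 Å longer than the calculated value and counts as a hit.

B: Is that structure a real saddle point, and what moves in it?

A: It carries a single imaginary frequency of 873i cm-1. Of the stretching of the two breaking bonds in the imaginary mode, C3-C9 makes up 72%.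

B: Does anything interrupt the way from the ring to the fragments?

A: The path has a single stage.

B: How far has each bond come in electronic terms?

A: The bond orders are of Wiberg's kind, in the IAO basis and the charges are IAO charges, at B3LYP-D3(BJ)/def2-SVP. The two bonds that break show a C3-C9 bond order of 0.51 at the transition state and a C2-O5 bond order of 0.23. On the other side of the ledger stand a C3-C2 bond order of 1.29 and an O5-C9 bond order of 1.46.

B: Put the breaking bonds on a scale from reactant to product.

A: C3-C9 stands at 46% of its change in bond order, and C2-O5 stands at 75% of its change in bond order. At the transition state, C2-O5 is further along than C3-C9, with a synchronicity of 0.76 at the transition state.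

B: And the pair as a whole?

A: On average the two breaking bonds stand at 61% of their change in bond order at the transition state. The blind forecast that the transition state would be central does not hold: the saddle point is late.

B: That leaves the energies. Where do the two ends of the path stand?

A: Unless something else is named, an energy here is a free energy (low modes after Grimme, 1 atm) at ωB97M-V/def2-TZVP on geometries from B3LYP-D3(BJ)/def2-SVP in the gas phase, and a barrier is counted from the minimum at the reactant end of the path. Between those ends the calculation places a -17.0 kcal/mol reaction energy in free energy (low modes after Grimme, 1 atm) between the minima at the two ends of the path at ωB97M-V/def2-TZVP//B3LYP-D3(BJ)/def2-SVP in the gas phase.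

B: And the climb to the saddle point?

A: The step costs a barrier of 43.7 kcal/mol in free energy (low modes after Grimme, 1 atm) above the minimum at the reactant end of the path at ωB97M-V/def2-TZVP//B3LYP-D3(BJ)/def2-SVP in the gas phase. The blind forecast of 38.0 kcal/mol for the barrier in free energy (low modes after Grimme, 1 atm) above the minimum at the reactant end of the path at ωB97M-V/def2-TZVP//B3LYP-D3(BJ)/def2-SVP in the gas phase lies 5.7 kcal/mol under the calculated value.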